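`[H]/[N:1]=[C:2](N)/[N:3]=[CH:5]\[NH2:8].[H][H]`

What has to happen to the atoms here? Three bonds carry the event as drawn: Ha-Hb breaks, N1-Ha forms, and C5-Hb forms. The whole step is `[H]/[N:1]=[C:2](N)/[N:3]=[CH:5]\[NH2:8].[H][H]>>N[C:2](=[N:3][CH2:5][NH2:8])[NH2:1]`. The dihydrogen molecule `[H][H]` meets the chain `[H]/[N:1]=[C:2](N)/[N:3]=[CH:5]\[NH2:8]`, in which N1 is doubly bonded to C2, C2 is singly bonded to N3, and N3 is doubly bonded to C5. One hydrogen atom ends on N1 at one end of this chain, its partner on C5 at the other end. In the product `N[C:2](=[N:3][CH2:5][NH2:8])[NH2:1]` the double bonds have moved: C2-N1 drops to a single bond, C2-N3 rises to a double bond, and C5-N3 drops to a single bond. The amino nitrogen N8 stays attached to C5 throughout.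

What does the arrangement of reacting atoms look like at the saddle point? Six of the seven named atoms form a ring there: N1, C2, N3, C5, Hb and Ha. N8 stands outside that ring.

A sceptic now wants to know what a barrier for this step means. At which level were the structures found, and from where is the height counted? The convention comes first: what follows is electronic energy at B3LYP-D3(BJ)/def2-SVP in the gas phase wherever nothing else is named, with each barrier counted from the separated molecules. The saddle point and the minima on both sides were optimised at that level, and every other level is a single point on those structures.

How does the number depend on the level that evaluates it? Start inside the geometry's own level, with its dispersion correction: at B3LYP-D3(BJ)/def2-SVP, in electronic energy, the D3(BJ) dispersion term lowers the barrier, counted from the separated molecules, by 2.7 kcal/mol. What does a change of level do? For one alternative, set against B3LYP-D3(BJ)/def2-SVP, M06-2X/def2-TZVP//B3LYP-D3(BJ)/def2-SVP raises the barrier, counted from the separated molecules, by 5.0 kcal/mol, both in electronic energy in the gas phase. For the other, set against B3LYP-D3(BJ)/def2-SVP, ωB97M-V/def2-TZVP//B3LYP-D3(BJ)/def2-SVP raises the barrier, counted from the separated molecules, by 3.9 kcal/mol, both in electronic energy in the gas phase.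

With the shifts known, how high is the barrier at each level? The calculation answers that with the saddle point and the minima on both sides kept as optimised at B3LYP-D3(BJ)/def2-SVP, the barrier in electronic energy above the separated molecules in the gas phase comes to 31.3 kcal/mol at B3LYP-D3(BJ)/def2-SVP, 34.0 kcal/mol at B3LYP/def2-SVP, 36.3 kcal/mol at M06-2X/def2-TZVP and 35.2 kcal/mol at ωB97M-V/def2-TZVP.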